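When this alcohol hands two hydrogens to this imine, which number is "the barrier", and how high is it?

Let us begin with the drawing, since everything else grows out of it: `COC[CH2:1][OH:9].C/[N:7]=[CH:5]/CC(F)F>>COC[CH:1]=[O:9].C[NH:7][CH2:5]CC(F)F`. On the left, C1 carries O9 and H1, and its other neighbour is a methylene group bearing the methoxy group. H9 sits on O9. In the imine, C5 is double-bonded to N7, which carries a methyl group, and C5 also carries a difluoroethyl group. Reading across the arrow, the bonds H1-C1 and O9-H9 break, while H1-C5 and H9-N7 form. C1-O9 rises to a double bond, and C5-N7 drops to a single bond. As drawn, from left to right, this step is an uncatalysed transfer of two hydrogens from an alcohol to an imine.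

Before any calculation, you can follow how a forecaster looked at this. The forecaster pictured both hydrogens moving through one cyclic transition state. It reasoned that such a double transfer between neutral partners would be demanding in the gas phase. It also thought that charge would separate along the way. The forecaster judged that the methoxy group would do little for the departing hydrogen and that the difluoroethyl group would help slightly. For the reaction energy, the forecaster reasoned that turning the alcohol into the aldehyde would cost energy. It expected the two hydrogens added to the imine to release somewhat more, so that the balance would be downhill.

Now we need a convention for the energies. Unless the sentence names something else, read every energy as electronic energy at ωB97M-V/def2-TZVP on geometries from B3LYP-D3(BJ)/def2-SVP in the gas phase and every barrier as measured from the separated molecules. On that footing the calculation arrives at a barrier that comes to 29.8 kcal/mol above the separated molecules, in electronic energy at ωB97M-V/def2-TZVP//B3LYP-D3(BJ)/def2-SVP in the gas phase. As for the height of the saddle point, the blind forecast of 40.0 kcal/mol for the barrier in electronic energy above the separated molecules at ωB97M-V/def2-TZVP//B3LYP-D3(BJ)/def2-SVP in the gas phase came out 10.2 kcal/mol too high.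

Next, ask where the count begins. The two partners can start apart, or they can start as the complex that they form. Start from the complex, and the same saddle point carries a barrier that comes to 34.8 kcal/mol above the complex of the two partners, in electronic energy at ωB97M-V/def2-TZVP//B3LYP-D3(BJ)/def2-SVP in the gas phase. Counted from the complex of the two partners the barrier in electronic energy at B3LYP-D3(BJ)/def2-SVP in the gas phase is 9.5 kcal/mol higher than counted from the separated molecules. The depth of the complex is no sharp number here: in a double-zeta basis close partners borrow each other's basis functions, and that lowers both the complex and the transition state by a few kcal/mol against the separated molecules.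

Now keep the structures as they are and change only the method applied to them. One set of structures, the saddle point and the minima on both sides as optimised at B3LYP-D3(BJ)/def2-SVP, gives a barrier in electronic energy above the separated molecules in the gas phase of 19.1 kcal/mol at B3LYP-D3(BJ)/def2-SVP, 29.7 kcal/mol at M06-2X/6-311+G(d,p), 30.0 kcal/mol at M06-2X/def2-TZVP, 22.7 kcal/mol at PBE0-D3(BJ)/def2-TZVP and 29.8 kcal/mol at ωB97M-V/def2-TZVP. Taking the first of those values as the reference, from B3LYP-D3(BJ)/def2-SVP to M06-2X/6-311+G(d,p)//B3LYP-D3(BJ)/def2-SVP the barrier, counted from the separated molecules, rises by 10.6 kcal/mol; both barriers are in electronic energy in the gas phase. Against that same reference, from B3LYP-D3(BJ)/def2-SVP to M06-2X/def2-TZVP//B3LYP-D3(BJ)/def2-SVP the barrier, counted from the separated molecules, rises by 10.9 kcal/mol; both barriers are in electronic energy in the gas phase. From B3LYP-D3(BJ)/def2-SVP to PBE0-D3(BJ)/def2-TZVP//B3LYP-D3(BJ)/def2-SVP the barrier, counted from the separated molecules, rises by 3.6 kcal/mol; both barriers are in electronic energy in the gas phase.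

The surroundings come last, with two continuum models for each of two solvents. At B3LYP-D3(BJ)/def2-SVP, in electronic energy, a conductor-like polarizable continuum model of acetonitrile in place of the gas phase moves the barrier, counted from the separated molecules, by 1.0 kcal/mol: the two values count as about the same; at B3LYP-D3(BJ)/def2-SVP, in electronic energy, the SMD (solvation model based on density) continuum model of acetonitrile in place of the gas phase moves the barrier, counted from the separated molecules, by 0.9 kcal/mol: the two values count as about the same. Turning to the other solvent, at B3LYP-D3(BJ)/def2-SVP, in electronic energy, a conductor-like polarizable continuum model of toluene in place of the gas phase moves the barrier, counted from the separated molecules, by 0.6 kcal/mol: the two values count as about the same; at B3LYP-D3(BJ)/def2-SVP, in electronic energy, the SMD (solvation model based on density) continuum model of toluene in place of the gas phase moves the barrier, counted from the separated molecules, by 0.6 kcal/mol: the two values count as about the same.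

That leaves the question of where the step leads. The step comes with a -1.1 kcal/mol reaction energy between the separate, relaxed molecules of the two sides, in electronic energy at ωB97M-V/def2-TZVP//B3LYP-D3(BJ)/def2-SVP in the gas phase. The blind forecast of -6.0 kcal/mol for the reaction energy in electronic energy between the separate, relaxed molecules of the two sides at ωB97M-V/def2-TZVP//B3LYP-D3(BJ)/def2-SVP in the gas phase came out 4.9 kcal/mol too low. The path shows a -1.2 kcal/mol reaction energy between the minima at the two ends of the path, in electronic energy at ωB97M-V/def2-TZVP//B3LYP-D3(BJ)/def2-SVP in the gas phase. The same ends also carry a -0.8 kcal/mol reaction energy between the minima at the two ends of the path, in electronic energy at B3LYP-D3(BJ)/def2-SVP in the gas phase.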